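`CC(=O)[N:7]1[CH:5]=[C:2](CC#N)[CH2:4]1`

What does it take to open this four-membered ring?

Let us go through it slowly, from the structures, and start with the bonds. One bond breaks, N7-C4, and no bond forms. Written out, the reaction is `CC(=O)[N:7]1[CH:5]=[C:2](CC#N)[CH2:4]1>>CC(=O)/[N:7]=[CH:5]/[C:2](CC#N)=[CH2:4]`.

Read the left side atom by atom. N7, C5, C2 and C4 make up a four-membered ring. N7 carries the acetyl group and C2 carries the cyanomethyl group. C5 bears one hydrogen, and C4 is the methylene carbon of the ring. C5 and C2 share the double bond of the ring.

Now read the right side. The ring is gone and the same atoms form an open chain: C4 is bonded to C2, C2 to C5, and C5 to N7. C4 has become a methylene end. The acetyl group and the cyano group look the same in both drawings.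

Compare the two drawings bond by bond. N7-C5 rises to a double bond. C2-C4 rises to a double bond. C5-C2 drops to a single bond.

The step drawn here, read from left to right, is a ring opening of N-acyl-2-azetines to N-acyl-1-azadienes.

The drawings name the bonds and leave the energies open, so now we turn to the calculation, and two conventions come along with it. Unless something else is named, an energy here is an electronic energy at B3LYP-D3(BJ)/def2-SVP in the gas phase and a barrier is counted from the minimum at the reactant end of the path. Also, by bond order is meant the Wiberg bond order in the IAO basis.

Keep the drawing in front of you as we walk along the path. The bond to watch is N7-C4, the one that breaks. Once 2% of the stretch of the path in which the bonds change lies behind, the electronic energy at B3LYP-D3(BJ)/def2-SVP in the gas phase has come to 12.7 kcal/mol above the minimum at the reactant end of the path; N7-C4 measures 1.63 Å (bond order 0.91).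

How high is the barrier? The calculation gives a barrier that comes to 36.7 kcal/mol in electronic energy above the minimum at the reactant end of the path at B3LYP-D3(BJ)/def2-SVP in the gas phase. Beside it stands a barrier that comes to 38.1 kcal/mol in electronic energy above the minimum at the reactant end of the path at ωB97M-V/def2-TZVP//B3LYP-D3(BJ)/def2-SVP in the gas phase.

Where does the transition state lie? 54% of the stretch of the path in which the bonds change lies before the transition state.

And how far has the bond change come at that point? Judged by how far the bond change has come at the transition state, 46% (under 40% early, over 60% late), the transition state is central; the per cent of the stretch says where it lies on the way, which is another measure.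

At what point on the path does N7-C4 reach the midpoint of its change? N7-C4 has made half of its change by 56% of the stretch of the path in which the bonds change.

The path runs in one stage.

Beyond the transition state, look again at N7-C4. Once 74% of the stretch of the path in which the bonds change lies behind, the electronic energy at B3LYP-D3(BJ)/def2-SVP in the gas phase has come to 31.2 kcal/mol above the minimum at the reactant end of the path; N7-C4 measures 2.21 Å (bond order 0.29).

The path goes on beyond the point at 74% of that stretch: the energy there is still 41.1 kcal/mol above the minimum at the product end of the path. Overall, the calculation finds a reaction energy of -9.9 kcal/mol in electronic energy between the minima at the two ends of the path at B3LYP-D3(BJ)/def2-SVP in the gas phase.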